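Right, class, look at the step as drawn: `COC(=O)c1ccc([C:8]#[N+:5][CH-:9][C:4](C#N)=[CH2:2])cc1>>COC(=O)c1ccc([C:8]2=[N:5][CH:9]=[C:4](C#N)[CH2:2]2)cc1`. What sits on the reacting atoms? On the left, C8 carries the aryl ring with the ester group at its para position, and C8 is triply bonded to N5, which bears the formal plus charge. N5 is joined to C9, a carbon with one hydrogen and the formal minus charge. C9 is joined to C4, and C4 carries the cyano group. C4 is double-bonded to C2, a methylene end. So the chain runs C8, N5, C9, C4, C2, and its two ends are C8 and C2.

Now the right-hand side. The product `COC(=O)c1ccc([C:8]2=[N:5][CH:9]=[C:4](C#N)[CH2:2]2)cc1` holds a five-membered ring. C8-C2 forms between the two ends of the chain. C9-C4 rises to a double bond, and C4-C2 drops to a single bond. C8-N5 is drawn triple on the left and double on the right. As drawn, from left to right, this step is a 1,5-electrocyclisation of a C-vinyl nitrile ylide.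

What does that cost you? How high is the barrier, from which point do you count it, and what becomes of the number when the level changes? We take these in turn, and we begin by fixing our terms: energies are given in electronic energy at ωB97M-V/def2-TZVP//B3LYP-D3(BJ)/def2-SVP in the gas phase and a barrier is counted from the reactant at its lowest located minimum, unless something else is named.

So how high is the climb? The calculation finds a barrier of 8.1 kcal/mol above the reactant at its lowest located minimum, in electronic energy at ωB97M-V/def2-TZVP//B3LYP-D3(BJ)/def2-SVP in the gas phase.

Where else can the count start? The minimum at the reactant end of the path is a starting point of its own, and from there the computed climb is a barrier of 8.6 kcal/mol above the minimum at the reactant end of the path, in electronic energy at ωB97M-V/def2-TZVP//B3LYP-D3(BJ)/def2-SVP in the gas phase.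

And the level? Hold the geometries still and change only the method. Keeping the structures of the saddle point and of the minima on both sides as B3LYP-D3(BJ)/def2-SVP gave them, the barrier in electronic energy above the reactant at its lowest located minimum in the gas phase is 12.2 kcal/mol at B3LYP-D3(BJ)/def2-SVP, 11.7 kcal/mol at B3LYP/6-31G(d), 11.3 kcal/mol at B3LYP-D3(BJ)/def2-TZVP, 10.2 kcal/mol at ωB97X-D/def2-TZVP and 8.1 kcal/mol at ωB97M-V/def2-TZVP.

Now take the level of the geometry as your reference and compare each of the others with it in turn. In electronic energy in the gas phase, the change from B3LYP-D3(BJ)/def2-SVP to B3LYP/6-31G(d)//B3LYP-D3(BJ)/def2-SVP moves the barrier, counted from the reactant at its lowest located minimum, by 0.5 kcal/mol: the two values count as about the same. In electronic energy in the gas phase, the change from B3LYP-D3(BJ)/def2-SVP to B3LYP-D3(BJ)/def2-TZVP//B3LYP-D3(BJ)/def2-SVP moves the barrier, counted from the reactant at its lowest located minimum, by 0.9 kcal/mol: the two values count as about the same. In electronic energy in the gas phase, the change from B3LYP-D3(BJ)/def2-SVP to ωB97X-D/def2-TZVP//B3LYP-D3(BJ)/def2-SVP lowers the barrier, counted from the reactant at its lowest located minimum, by 2.0 kcal/mol.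

Where does the step lead, then, once the ring has closed? The computed step has a -46.7 kcal/mol reaction energy between the minima at the two ends of the path, in electronic energy at B3LYP-D3(BJ)/def2-SVP in the gas phase. The same step shows a -53.8 kcal/mol reaction energy between the minima at the two ends of the path, in electronic energy at ωB97M-V/def2-TZVP//B3LYP-D3(BJ)/def2-SVP in the gas phase.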